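`C=C[C:3]1([C:5]#N)[NH:9][CH:1]1N`

Bonds to make and break here, by label: C1-C5, C3-C5 and C1-N9, plus C3-N9 as an order change, all in `C=C[C:3]1([C:5]#N)[NH:9][CH:1]1N>>[H]/[N:9]=[C:3](/C=C)[CH:1](N)[C:5]#N`. A carbon-carbon bond forms, a carbon-carbon bond breaks, a carbon-nitrogen bond breaks and a carbon-nitrogen single bond becomes a double bond: this step and the other members of its class, steps that start from one molecule, taken from two public data sets and computed anew, share this pattern of bonds. The sorting looks at the changing bonds and at which of them share an atom, at nothing beyond in the molecule; the members hold up to 10 non-hydrogen atoms.

The reactant is one molecule built on an aziridine, a three-membered ring of C1, C3 and N9. Besides its two ring bonds, C3 carries a vinyl group and the cyano group, whose carbon is C5. C1 carries one hydrogen and an amino group, and N9 is the ring nitrogen with its one hydrogen. C1-C5 forms, which hands the cyano group over from C3 to the neighbouring ring carbon. C3-C5 breaks in the same step. C1-N9 breaks as well, and that opens the ring. C3-N9 rises to a double bond. At the saddle point the reacting atoms form a ring of four atoms. The product is an open-chain imine and an isomer of the reactant: C3 is now the imine carbon, bonded to the vinyl group and to C1, and C1 now bears the cyano group next to its hydrogen and amino group.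

Counted from the minimum at the reactant end of the path: electronic energies, gas phase, geometries from B3LYP-D3(BJ)/def2-SVP throughout. This step's barrier reads 56.3 kcal/mol at B3LYP/def2-SVP and 55.0 kcal/mol at B3LYP-D3(BJ)/def2-SVP, a move by -1.3 kcal/mol. That move has a median of -0.6 kcal/mol in its class (162 steps computed alike) and runs from -1.7 kcal/mol to +0.2 kcal/mol in eight of ten: this step lies inside that span. The class moves by -0.6 kcal/mol in the median, by less than its allowance; on a single step the median may help or not; the barrier at B3LYP-D3(BJ)/def2-SVP of a next step computed alike is estimated by its barrier at B3LYP/def2-SVP with the class's median added, give or take 1.1 kcal/mol: the sum lay that near in eight of ten or more of the steps counted. On this step itself the barrier at B3LYP/def2-SVP lies 1.3 kcal/mol from the one at B3LYP-D3(BJ)/def2-SVP; the median added brings it to 55.7 kcal/mol, 0.7 kcal/mol away: within the allowance. This step is one of the 162 steps counted.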